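Notes to self on the fragmentation of `C=CC(O)N(N)O` into `C/C=C/O` and `NN=O`. What the forecaster could see: the drawn structures, the list of bonds that change, and the method. What it could not see: any energy, length or bond order from the calculation.

The labelled reaction is `O[CH:10]([CH:1]=[CH2:9])[N:5]([OH:3])[NH2:4]>>O/[CH:10]=[CH:1]/[CH3:9].[O:3]=[N:5][NH2:4]`. Reading it off the drawing: H3 sits on O3, O3 sits on N5, and N5 is bonded to C10, which also carries a hydroxyl group. C10 is bonded to C1, and C1 is double-bonded to the terminal carbon C9. In the step C9-H3 forms, H3-O3 breaks and C10-N5 breaks. C10-C1 rises to a double bond, C9-C1 drops to a single bond, and N5-O3 rises to a double bond. The reacting atoms H3, O3, N5, C10, C1 and C9 close a ring of six atoms at the transition state.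

Now the forecast, retold. The forecaster pictured the hydrogen moving across this ring while the electrons cycle around it in one motion. The forecaster reasoned that the bond from C10 to N5 should be weak, since the nitrogen already carries a hydroxyl and an amino group. It reasoned that the new nitrogen-oxygen double bond would be strong, and that the amino group would stabilise the nitrogen fragment further. The forecaster thought that the hydroxyl group on C10 would help the new carbon-carbon double bond along. The step was therefore expected to release a good deal of energy. From that the forecaster inferred that the transition state should come early, and that the barrier should lie below what such fragmentations usually cost. For the geometry, the forecaster assumed that the heavy-atom cleavage would run ahead of the hydrogen transfer. The forecaster expected C10-N5 to be clearly stretched at the saddle point. It expected H3-O3 to be lengthened only a little from its normal value.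

On to the calculation, geometry before energy. Start with the hydrogen at its origin. The optimised reactant has H3-O3 measuring 0.98 Å at the reactant end of the path, and the saddle point has H3-O3 measuring 1.14 Å at the transition state. The forecast of 1.15 Å for H3-O3 came out 0.01 Å too long, which counts as a hit. At its destination, the same saddle point shows C9-H3 measuring 1.50 Å, against C9-H3 measuring 1.10 Å at the product end of the path.

Next bond to ask about is the heavy-atom one. The computed path starts with C10-N5 measuring 1.49 Å at the reactant end of the path and reaches C10-N5 measuring 2.08 Å at the transition state. For this distance, the forecast of 2.10 Å for C10-N5 came out 0.02 Å too long, which counts as a hit.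

Lengths say where the atoms are; how far each bond has changed needs bond orders. A convention to remember: by bond order is meant the Wiberg bond order in the IAO basis, by charge the IAO charge, at B3LYP-D3(BJ)/def2-SVP. On that scale the saddle point carries a C9-H3 bond order of 0.32 at the transition state, an H3-O3 bond order of 0.55 and a C10-N5 bond order of 0.42. Put as progress, C9-H3 stands at 33% of its change in bond order, and H3-O3 stands at 34% of its change in bond order. For the third bond, C10-N5 stands at 56% of its change in bond order. Comparing the two breaking bonds, C10-N5 is further along than H3-O3 at the transition state. For the two bonds to the hydrogen, at the transition state, H3-O3 and C9-H3 are about equally far along. The carbon skeleton goes along, with a C10-C1 bond order of 1.34 at the transition state and a C9-C1 bond order of 1.43. Averaged, the three forming and breaking bonds have made 41% of their change in bond order on average. Regarding the place of the saddle point on the path, the blind forecast that the transition state would be early does not hold: the saddle point is central.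

Last the energies. Convention for these: barriers are counted from the minimum at the reactant end of the path; unless something else is named they are given in electronic energy, in the gas phase, at M06-2X/def2-TZVP//B3LYP-D3(BJ)/def2-SVP. End to end, the calculation gives a -10.4 kcal/mol reaction energy in electronic energy between the minima at the two ends of the path at M06-2X/def2-TZVP//B3LYP-D3(BJ)/def2-SVP in the gas phase. The climb to the saddle point is a barrier in electronic energy above the minimum at the reactant end of the path at M06-2X/def2-TZVP//B3LYP-D3(BJ)/def2-SVP in the gas phase that comes to 38.8 kcal/mol. As to its height, the blind forecast of 24.0 kcal/mol for the barrier in electronic energy above the minimum at the reactant end of the path at M06-2X/def2-TZVP//B3LYP-D3(BJ)/def2-SVP in the gas phase came out 14.8 kcal/mol too low.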